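`CC(C[CH2:9][CH2:1][NH2:5])=[C:4]=[NH:8]`

I start with the ring in which the bonds change. At the saddle point the reacting atoms form a ring of six: H5, N5, C1, C9, C4, N8. I check this against the drawing of the reactant, `CC(C[CH2:9][CH2:1][NH2:5])=[C:4]=[NH:8]`. N5 carries H5 and is bonded to C1. C1 is bonded to C9. C4 is the central carbon of the cumulated unit, with N8 at its end. Good, the ring is there once the chain end comes round to N8.

Now the bonds, one at a time. N5-H5 breaks. N8-H5 forms, so the hydrogen goes from one nitrogen to the other. C1-C9 breaks, and that cuts the chain. C9-C4 forms, so a ring closes in the carbon piece. C1-N5 rises to a double bond. N8-C4 drops to a single bond. Two bonds form, two break. I commit to that count.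

What comes out? The carbon piece is `CC1=C(N)CC1`, a four-membered ring with an amino group on its double bond. The other fragment is `[CH2:1]=[NH:5]`, which takes C1 and N5 with it.

The saddle point and the minima on both sides were optimised at B3LYP-D3(BJ)/def2-SVP. The other levels are single points on those structures. Before any energy I fix the convention: energies are given in electronic energy at B3LYP-D3(BJ)/def2-SVP in the gas phase, unless something else is named, and a barrier is counted from the minimum at the reactant end of the path.

My questions are these. What does a change of level do to the barrier of this step? Which way, and by how much? And how high is the barrier at each level?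

Shifts come ahead of the barriers themselves. I take M06-2X as the opening change of level: in electronic energy in the gas phase, the change from B3LYP-D3(BJ)/def2-SVP to M06-2X/def2-TZVP//B3LYP-D3(BJ)/def2-SVP raises the barrier, counted from the minimum at the reactant end of the path, by 8.8 kcal/mol. Then the range-separated one: in electronic energy in the gas phase, the change from B3LYP-D3(BJ)/def2-SVP to ωB97M-V/def2-TZVP//B3LYP-D3(BJ)/def2-SVP raises the barrier, counted from the minimum at the reactant end of the path, by 8.7 kcal/mol.

Now the barriers, in the same order of levels: keeping the structures of the saddle point and of the minima on both sides as B3LYP-D3(BJ)/def2-SVP gave them, the barrier in electronic energy above the minimum at the reactant end of the path in the gas phase is 74.1 kcal/mol at B3LYP-D3(BJ)/def2-SVP, 83.0 kcal/mol at M06-2X/def2-TZVP and 82.8 kcal/mol at ωB97M-V/def2-TZVP.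

The reaction energy gets its own look. At the geometry's own level the calculation finds a 13.9 kcal/mol reaction energy in electronic energy between the minima at the two ends of the path at B3LYP-D3(BJ)/def2-SVP in the gas phase. The next level yields a 17.3 kcal/mol reaction energy in electronic energy between the minima at the two ends of the path at M06-2X/def2-TZVP//B3LYP-D3(BJ)/def2-SVP in the gas phase. The remaining level has a 15.4 kcal/mol reaction energy in electronic energy between the minima at the two ends of the path at ωB97M-V/def2-TZVP//B3LYP-D3(BJ)/def2-SVP in the gas phase.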